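Look at the carbons beside the reacting atoms in this drawing, and you find a methyl group on one and a nitrophenyl group on the other: `C[C:5]1=[C:8](c2ccc([N+](=O)[O-])cc2)[CH2:1][CH:7]=[CH:4][CH2:11]1>>C[c:5]1[c:8](-c2ccc([N+](=O)[O-])cc2)[cH:1][cH:7][cH:4][cH:11]1.[H][H]`. The step drawn here, read from left to right, is a loss of dihydrogen from a cyclohexa-1,4-diene to an arene.

What do you have on the left? One molecule, built on a six-membered carbon ring with two drawn double bonds. Which atoms react? C1 and C11, each a methylene carbon carrying two hydrogens, and they stand opposite each other, with two carbons between them along either way round. What stands beside them? C1 is bonded to C8, and C8 carries a benzene ring with a nitro group in the para position. C11 is bonded to C5, and C5 carries the methyl group. The drawn double bond C8-C5 joins these two substituted carbons. The other drawn double bond, C4-C7, joins the remaining ring neighbours of C11 and C1, and each of those two carbons bears one hydrogen.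

What do you have on the right? Two molecules. One is the arene, with the methyl group on C5 and the nitrophenyl group on C8, two adjacent ring carbons, and with one hydrogen each on C1 and C11. All six of its ring bonds are drawn alike. The other is dihydrogen.

Which bonds are gone? H1-C1 breaks and C11-H11 breaks. Which bond is new? H1-H11 forms, between a hydrogen from C1 and a hydrogen from C11.

All energies are electronic energies in the gas phase; each reaction energy is taken between the separate, relaxed molecules of the two sides; one set of geometries, optimised at B3LYP-D3(BJ)/def2-SVP, serves both levels. From B3LYP/def2-SVP to B3LYP-D3(BJ)/def2-SVP this step's reaction energy goes from -2.2 kcal/mol to -0.9 kcal/mol; the shift is +1.3 kcal/mol. Within the class, over 117 counted steps, the shift has a median of +1.3 kcal/mol, eight of ten from +1.2 kcal/mol to +1.9 kcal/mol; this step is among those counted and lies inside that span. As to a further step of the class, the estimate of the reaction energy at B3LYP-D3(BJ)/def2-SVP is the value at B3LYP/def2-SVP plus 1.3 kcal/mol, usually to within 0.6 kcal/mol (how far that span reaches from its median); the margin is on the shift between the two levels alone, not on how accurate either level is. On this step -2.2 kcal/mol plus 1.3 kcal/mol gives -0.9 kcal/mol, which is the value computed at B3LYP-D3(BJ)/def2-SVP to the tenth.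

How often such an estimate holds was counted on some computed cases of the class; for further cases it may hold less often.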